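`CC(C)[C@@H]1[C@@H]([N+](=O)[O-])[C@H:6]2[N:9]=[N:7][C@:5]1(C)[N:1]=[N:4]2`

A methyl group stands on C5 and a hydrogen on C6; the ring carbon next to C5 bears an isopropyl group, and the ring carbon next to C6 bears a nitro group: `CC(C)[C@@H]1[C@@H]([N+](=O)[O-])[C@H:6]2[N:9]=[N:7][C@:5]1(C)[N:1]=[N:4]2>>CC(C)[C@@H]1[C@@H]([N+](=O)[O-])[CH:6]=[N:9][N:7]=[C:5]1C.[N:4]#[N:1]`.

As drawn, from left to right, this step is a retro-Diels-Alder loss of dinitrogen from the bridged adduct of an azine and an alkene or allene.

The reactant `CC(C)[C@@H]1[C@@H]([N+](=O)[O-])[C@H:6]2[N:9]=[N:7][C@:5]1(C)[N:1]=[N:4]2` is bicyclic, with C5 and C6 as its bridgeheads. Three bridges of two atoms each span these bridgeheads: N1 and N4, N7 and N9, and the two carbons that bear the nitro and isopropyl groups. The reactant holds two nitrogen-nitrogen double bonds, N1-N4 and N9-N7. On the product side stand two molecules. The cyclic product `C[C:5]1=[N:7][N:9]=[CH:6][C@H]([N+](=O)[O-])[C@H]1C(C)C` has one ring of six atoms, two of them nitrogen, and the second product `[N:4]#[N:1]` is dinitrogen. Of the four nitrogen atoms in the bridges, N1 and N4 end in dinitrogen, and N7 and N9 end in the ring. Two bonds break, C5-N1 and N4-C6. No bond forms between atoms that are unbonded in the reactant. N1-N4, drawn double in the reactant, is the triple bond of dinitrogen in the product. C5-N7 rises to a double bond, C6-N9 rises to a double bond, and N9-N7 drops to a single bond. The nitro-bearing carbon adjoins the new double bond at C6, and the isopropyl-bearing carbon adjoins the new double bond at C5. C5 and C6 are stereocentres in the reactant and are stereocentres no longer in the product.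

The class is one in which one molecule becomes two; a single level serves throughout, B3LYP-D3(BJ)/def2-SVP in the gas phase, for geometries and harmonic frequencies too; the two reaction energies told here are taken between the separate, relaxed molecules of the two sides, as the product side's energy less the reactant side's. This step's reaction energy is -32.7 kcal/mol in electronic energy and -36.7 kcal/mol with zero-point energy: a correction of -4.0 kcal/mol. Every vibration keeps some energy even at absolute zero, its zero-point energy; one molecule ends as two, so some vibrations have turned into free motion, and the product side holds less zero-point energy. Whatever the class, over 8,144 computed steps in which one molecule becomes two, the largest with 24 non-hydrogen atoms, the correction has a median of -3.8 kcal/mol, and four in five lie between -5.0 kcal/mol and -2.4 kcal/mol; so a step of no known class is estimated by its electronic reaction energy less 3.8 kcal/mol, with 1.4 kcal/mol as the margin. Within the class, over 538 counted steps, the correction has its median at -4.1 kcal/mol; -4.4 kcal/mol to -3.8 kcal/mol holds four of five; this step's own correction lies inside that range. The reaction energy with zero-point energy of a further step of this class is estimated by its electronic reaction energy less 4.1 kcal/mol, the margin being 0.3 kcal/mol, that range's farthest reach from its median; neither margin says how accurate a reaction energy is at this level: each measures the spread of the correction. On this step the coarser rule gives -36.5 kcal/mol against -36.7 kcal/mol computed: 0.2 kcal/mol apart, inside the coarser rule's margin of 1.4 kcal/mol. The class's rule yields -32.7 kcal/mol less 4.1 kcal/mol, that is -36.8 kcal/mol, and leaves 0.1 kcal/mol to the computed -36.7 kcal/mol: inside the class's margin of 0.3 kcal/mol; of the two the class's rule lands nearer.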